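`C[C:4](=[CH2:6])[O:8][CH2:2][C:1]#[C:7]c1ccccc1F`

At the saddle point of this step the reacting atoms form a ring of six: C6, C4, O8, C2, C1 and C7. The step as drawn is `C[C:4](=[CH2:6])[O:8][CH2:2][C:1]#[C:7]c1ccccc1F>>C[C:4]([CH2:6][C:7](c1ccccc1F)=[C:1]=[CH2:2])=[O:8]`.

Which bonds change in that ring? On the left, O8 links C2 to C4, and C4 carries a methyl group and the methylene end C6. C2 is attached to the alkyne carbon C1, and the fluorophenyl ring stands on C7, the other alkyne carbon. On the right, C6-C7 forms and O8-C2 breaks. C4-O8 rises to a double bond, C6-C4 drops to a single bond and C2-C1 rises to a double bond. C1-C7, drawn triple on the left, is drawn double on the right. The step drawn here, read from left to right, is a propargyl Claisen-type [3,3]-sigmatropic rearrangement to an allene.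

At which level were these structures found? The saddle point and the minima on both sides were optimised at B3LYP-D3(BJ)/def2-SVP, and every other level here is a single point on those structures. Here the level is B3LYP-D3(BJ)/def2-SVP in the gas phase, energies are told in electronic energy and a barrier is measured from the reactant at its lowest located minimum, save where something else is named.

What does each other level do to the barrier of this saddle point? The first level to take has the same functional and basis set, with the dispersion term as the one difference. In the calculation, at B3LYP-D3(BJ)/def2-SVP, in electronic energy, the D3(BJ) dispersion term lowers the barrier, counted from the reactant at its lowest located minimum, by 5.0 kcal/mol. With the basis set alone changed, set against B3LYP-D3(BJ)/def2-SVP, B3LYP-D3(BJ)/def2-TZVP//B3LYP-D3(BJ)/def2-SVP moves the barrier, counted from the reactant at its lowest located minimum, by 0.3 kcal/mol: the two values count as about the same; both barriers are in electronic energy in the gas phase. With the functional changed and the basis set kept, set against B3LYP-D3(BJ)/def2-SVP, PBE0-D3(BJ)/def2-SVP//B3LYP-D3(BJ)/def2-SVP raises the barrier, counted from the reactant at its lowest located minimum, by 2.0 kcal/mol; both barriers are in electronic energy in the gas phase. With both changed, set against B3LYP-D3(BJ)/def2-SVP, PBE0-D3(BJ)/def2-TZVP//B3LYP-D3(BJ)/def2-SVP raises the barrier, counted from the reactant at its lowest located minimum, by 1.8 kcal/mol; both barriers are in electronic energy in the gas phase. The remaining level has a third functional and the second basis set, and here set against B3LYP-D3(BJ)/def2-SVP, ωB97M-V/def2-TZVP//B3LYP-D3(BJ)/def2-SVP raises the barrier, counted from the reactant at its lowest located minimum, by 4.9 kcal/mol; both barriers are in electronic energy in the gas phase.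

How high is the barrier at each of these levels? In the computed values, one set of structures, the saddle point and the minima on both sides as optimised at B3LYP-D3(BJ)/def2-SVP, gives a barrier in electronic energy above the reactant at its lowest located minimum in the gas phase of 27.0 kcal/mol at B3LYP-D3(BJ)/def2-SVP, 32.0 kcal/mol at B3LYP/def2-SVP, 26.7 kcal/mol at B3LYP-D3(BJ)/def2-TZVP, 29.0 kcal/mol at PBE0-D3(BJ)/def2-SVP, 28.8 kcal/mol at PBE0-D3(BJ)/def2-TZVP and 31.9 kcal/mol at ωB97M-V/def2-TZVP.

Where does the product lie against the reactant? The geometry's own level yields a reaction energy that comes to -23.6 kcal/mol between the reactant and the product, each at its lowest located minimum, in electronic energy at B3LYP-D3(BJ)/def2-SVP in the gas phase. With the dispersion term gone, the computed value is a reaction energy that comes to -19.5 kcal/mol between the reactant and the product, each at its lowest located minimum, in electronic energy at B3LYP/def2-SVP//B3LYP-D3(BJ)/def2-SVP in the gas phase. The second basis set brings a reaction energy that comes to -21.9 kcal/mol between the reactant and the product, each at its lowest located minimum, in electronic energy at B3LYP-D3(BJ)/def2-TZVP//B3LYP-D3(BJ)/def2-SVP in the gas phase. The next functional has a reaction energy that comes to -24.2 kcal/mol between the reactant and the product, each at its lowest located minimum, in electronic energy at PBE0-D3(BJ)/def2-SVP//B3LYP-D3(BJ)/def2-SVP in the gas phase. Its second basis set brings a reaction energy that comes to -22.2 kcal/mol between the reactant and the product, each at its lowest located minimum, in electronic energy at PBE0-D3(BJ)/def2-TZVP//B3LYP-D3(BJ)/def2-SVP in the gas phase. The third functional closes the series with a reaction energy that comes to -22.3 kcal/mol between the reactant and the product, each at its lowest located minimum, in electronic energy at ωB97M-V/def2-TZVP//B3LYP-D3(BJ)/def2-SVP in the gas phase.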